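The ring in question: at the saddle point of `COc1ccccc1[C:7]#[N+:8][O-:4].O=C[C:6](Cl)=[CH2:2]>>COc1ccccc1[C:7]1=[N:8][O:4][CH2:2][C@@:6]1(Cl)C=O`, the reacting atoms C7, N8, O4, C2 and C6 form a ring of five.

As drawn, from left to right, this step is a 1,3-dipolar cycloaddition of a nitrile oxide to an alkene.

Reading the drawing: C7 carries the benzene ring with its methoxy group, and C6 carries the chlorine and the aldehyde group. Two bonds form, C7-C6 and O4-C2. C6-C2 drops to a single bond. C7-N8 is drawn triple in the reactant and double in the product. The formal charges on N8 and O4 are gone in the product, which holds a new five-membered ring.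

The saddle point and the minima on both sides were optimised at B3LYP-D3(BJ)/def2-SVP in the gas phase. Every other level in these notes is a single point on those geometries. What does a change of level do to the barrier of this step? How high is the barrier at each level? And what reaction energy stands beside each barrier?

For these notes, energies are given in electronic energy at B3LYP-D3(BJ)/def2-SVP in the gas phase and a barrier is counted from the separated molecules, unless something else is named.

Shifts come ahead of the barriers, each counted from the level of the geometry. Start with the dispersion term: at B3LYP-D3(BJ)/def2-SVP, in electronic energy, the D3(BJ) dispersion term lowers the barrier, counted from the separated molecules, by 11.1 kcal/mol. A change of basis set comes next: in electronic energy in the gas phase, the change from B3LYP-D3(BJ)/def2-SVP to B3LYP-D3(BJ)/6-31G(d)//B3LYP-D3(BJ)/def2-SVP lowers the barrier, counted from the separated molecules, by 1.8 kcal/mol. Then comes a second functional, with two basis sets. With the first of them, in electronic energy in the gas phase, the change from B3LYP-D3(BJ)/def2-SVP to ωB97X-D/6-311+G(d,p)//B3LYP-D3(BJ)/def2-SVP raises the barrier, counted from the separated molecules, by 5.4 kcal/mol. With the second, in electronic energy in the gas phase, the change from B3LYP-D3(BJ)/def2-SVP to ωB97X-D/def2-TZVP//B3LYP-D3(BJ)/def2-SVP raises the barrier, counted from the separated molecules, by 7.9 kcal/mol.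

Now the barriers themselves, in the same order. The level of the geometry opens the row with a barrier that comes to 4.1 kcal/mol above the separated molecules, in electronic energy at B3LYP-D3(BJ)/def2-SVP in the gas phase. Next I note a barrier that comes to 15.2 kcal/mol above the separated molecules, in electronic energy at B3LYP/def2-SVP//B3LYP-D3(BJ)/def2-SVP in the gas phase. The change of basis set brings a barrier that comes to 2.3 kcal/mol above the separated molecules, in electronic energy at B3LYP-D3(BJ)/6-31G(d)//B3LYP-D3(BJ)/def2-SVP in the gas phase. For the second functional, the calculation has a barrier that comes to 9.5 kcal/mol above the separated molecules, in electronic energy at ωB97X-D/6-311+G(d,p)//B3LYP-D3(BJ)/def2-SVP in the gas phase. The row closes with a barrier that comes to 12.0 kcal/mol above the separated molecules, in electronic energy at ωB97X-D/def2-TZVP//B3LYP-D3(BJ)/def2-SVP in the gas phase.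

That leaves the two ends of the step, `COc1ccccc1C#[N+][O-]` and `C=C(Cl)C=O` on one side and `COc1ccccc1C1=NOC[C@@]1(Cl)C=O` on the other. The level of the geometry opens this row too, with a -39.4 kcal/mol reaction energy between the separate, relaxed molecules of the two sides, in electronic energy at B3LYP-D3(BJ)/def2-SVP in the gas phase. Next stands a -29.8 kcal/mol reaction energy between the separate, relaxed molecules of the two sides, in electronic energy at B3LYP/def2-SVP//B3LYP-D3(BJ)/def2-SVP in the gas phase. Then I have a -42.3 kcal/mol reaction energy between the separate, relaxed molecules of the two sides, in electronic energy at B3LYP-D3(BJ)/6-31G(d)//B3LYP-D3(BJ)/def2-SVP in the gas phase. The second functional brings a -42.3 kcal/mol reaction energy between the separate, relaxed molecules of the two sides, in electronic energy at ωB97X-D/6-311+G(d,p)//B3LYP-D3(BJ)/def2-SVP in the gas phase. Last in the notes is a -39.2 kcal/mol reaction energy between the separate, relaxed molecules of the two sides, in electronic energy at ωB97X-D/def2-TZVP//B3LYP-D3(BJ)/def2-SVP in the gas phase. Outside that comparison, ωB97M-V/def2-TZVP, which benchmarks usually find more accurate, gives this step a barrier of 7.7 kcal/mol and a reaction energy of -45.2 kcal/mol on the same geometries.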